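Take the step as drawn and read off which groups sit on or next to the reacting atoms: `C[CH:1]=[O:8].C=[C:7]1C[CH:3]1[OH:6]>>C=[C:7](C[CH:3]=[O:6])[CH:1](C)[OH:8]`. The steps classed with this one are steps that start from two molecules, taken from a public data set and computed anew; they share one pattern of bonds with it: a carbon-carbon bond forms, a hydrogen-oxygen bond forms, a carbon-carbon bond breaks, a hydrogen-oxygen bond breaks, a carbon-oxygen single bond becomes a double bond and a carbon-oxygen double bond becomes a single bond. The class takes in which changing bonds share an atom and leaves out all else in a structure; in size the members go up to 10 non-hydrogen atoms. What sits at C1? It is the carbonyl carbon of acetaldehyde, `C[CH:1]=[O:8]`: it carries a methyl group and a hydrogen, and its double bond runs to O8. Now look at the partner, `C=[C:7]1C[CH:3]1[OH:6]`, built on a ring of three carbons. C3 is a ring carbon that carries a hydrogen and a hydroxyl group, made up of O6 and H6. C7, its neighbour in the ring, carries a methylene group outside the ring through a carbon-carbon double bond. The third ring atom is an unlabelled methylene carbon, bonded to both C3 and C7. Which bonds change? C7-C3 breaks, which opens the ring, and C1-C7 forms. O6-H6 breaks, and O8-H6 forms. C3-O6 rises to a double bond, and C1-O8 drops to a single bond. At the saddle point, C1, C7, C3, O6, H6 and O8 form a ring of six atoms. What is new in the product, `C=[C:7](C[CH:3]=[O:6])[CH:1](C)[OH:8]`? C3 is now an aldehyde carbon, and C1 bears a hydroxyl group, made up of O8 and the former H6. Gas phase, electronic energies, barriers from the separated molecules; the geometries come from B3LYP-D3(BJ)/def2-SVP. From M06-2X/def2-TZVP to ωB97M-V/def2-TZVP this step's barrier goes from 27.3 kcal/mol to 28.3 kcal/mol: by +1.0 kcal/mol. Its class, 119 steps computed alike, has a median of +1.4 kcal/mol for that change, with eight of ten from -0.2 kcal/mol to +2.2 kcal/mol: this step lies inside that span. The class moves by +1.4 kcal/mol in the median, by less than its allowance; on a single step the median may help or not; what carries over to a next step computed alike is the barrier at M06-2X/def2-TZVP plus the class's median, with an allowance of 1.6 kcal/mol, as an estimate of the barrier at ωB97M-V/def2-TZVP: in the class itself that held for eight of ten or more of the steps. This step's own barriers, 27.3 kcal/mol at M06-2X/def2-TZVP and 28.3 kcal/mol at ωB97M-V/def2-TZVP, differ by 1.0 kcal/mol; once the median is added the distance is 0.4 kcal/mol (the sum: 28.7 kcal/mol): within the allowance. This step belongs to the 119 steps counted.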